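Start with what the drawing hands you, and look at the groups on and next to the reacting atoms of `Br[C:6]([CH:2]=[CH2:8])=[CH2:9].O=[N+]([O-])/[CH:7]=[CH:5]/C(F)(F)F>>O=[N+]([O-])[C@H:7]1[CH2:8][CH:2]=[C:6](Br)[CH2:9][C@@H:5]1C(F)(F)F`. What sits where? In the bromine-bearing molecule, the chain runs C8, C2, C6, C9, with a methylene at each end. Bromine sits on C6, right next to the end carbon C9, and C2 stands between C6 and the other end, C8. In the other molecule, you find the nitro group on C7 and the trifluoromethyl group on C5, and those two carbons share the double bond C7-C5.

The step drawn here, read from left to right, is a Diels-Alder reaction.

Which bonds change? C8-C7 forms and C9-C5 forms, so a ring of six carbons closes in the product. C2-C6 rises to a double bond, and C8-C2, C6-C9 and C7-C5 each drop to a single bond.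

At the transition state, the reacting atoms form a ring of six atoms, and the shape is exo, with nitro as the reference group. The saddle point and the minima on both sides were optimised at B3LYP-D3(BJ)/def2-SVP, and every other level you meet today is a single point on those geometries. So here are your open questions. How high is this saddle point? And how far apart do the numbers stand from one level to the next?

Energies are given in electronic energy at B3LYP-D3(BJ)/def2-SVP in the gas phase and a barrier is counted from the separated molecules, unless something else is named. Your starting number, from the geometry's own level, is a barrier of 4.8 kcal/mol at B3LYP-D3(BJ)/def2-SVP in the gas phase, in electronic energy, above the separated molecules. Change the basis set alone and the calculation gives a barrier of 4.2 kcal/mol at B3LYP-D3(BJ)/6-31G(d)//B3LYP-D3(BJ)/def2-SVP in the gas phase, in electronic energy, above the separated molecules. A different functional with a different basis set brings a barrier of 11.6 kcal/mol at M06-2X/def2-TZVP//B3LYP-D3(BJ)/def2-SVP in the gas phase, in electronic energy, above the separated molecules. With yet another functional on that same basis set, you have a barrier of 8.0 kcal/mol at PBE0-D3(BJ)/def2-TZVP//B3LYP-D3(BJ)/def2-SVP in the gas phase, in electronic energy, above the separated molecules.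

What about the far end of the path? The geometry's own level has a -56.0 kcal/mol reaction energy at B3LYP-D3(BJ)/def2-SVP in the gas phase, in electronic energy, between the separate, relaxed molecules of the two sides. Beside it stands a -55.0 kcal/mol reaction energy at B3LYP-D3(BJ)/6-31G(d)//B3LYP-D3(BJ)/def2-SVP in the gas phase, in electronic energy, between the separate, relaxed molecules of the two sides. Next comes a -53.4 kcal/mol reaction energy at M06-2X/def2-TZVP//B3LYP-D3(BJ)/def2-SVP in the gas phase, in electronic energy, between the separate, relaxed molecules of the two sides. The last of the four is a -57.2 kcal/mol reaction energy at PBE0-D3(BJ)/def2-TZVP//B3LYP-D3(BJ)/def2-SVP in the gas phase, in electronic energy, between the separate, relaxed molecules of the two sides.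

Now back to the saddle point, and take the levels in the same order, each one set against the geometry's own. What does the change of basis set do? Here, in electronic energy in the gas phase, the change from B3LYP-D3(BJ)/def2-SVP to B3LYP-D3(BJ)/6-31G(d)//B3LYP-D3(BJ)/def2-SVP moves the barrier, counted from the separated molecules, by 0.6 kcal/mol: the two values count as about the same. And the next level? For this one, in electronic energy in the gas phase, the change from B3LYP-D3(BJ)/def2-SVP to M06-2X/def2-TZVP//B3LYP-D3(BJ)/def2-SVP raises the barrier, counted from the separated molecules, by 6.8 kcal/mol. Which leaves one level to go, and for that one, in electronic energy in the gas phase, the change from B3LYP-D3(BJ)/def2-SVP to PBE0-D3(BJ)/def2-TZVP//B3LYP-D3(BJ)/def2-SVP raises the barrier, counted from the separated molecules, by 3.2 kcal/mol.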